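Notes to self on the ring opening of `[H]/N=[c:1]1\[o:4][cH:5][n:7][n:2]1C`. The forecaster's first thought was that two ring bonds would have to let go in the same step. As drawn, the starting ring has five atoms, with a methyl group on N2 and an exocyclic imino group on C1. N2-C1 breaks and C5-O4 breaks. One fragment, `N=[C:1]=[O:4]`, carries C1, O4 and the imino nitrogen. The other fragment, `[CH-:5]=[N+:7]=[N:2]C`, carries C5, N7, N2 and the methyl group. The labelled reaction, for later reference: `[H]/N=[c:1]1\[o:4][cH:5][n:7][n:2]1C>>C[N:2]=[N+:7]=[CH-:5].N=[C:1]=[O:4]`.

Now the reasoning from structures alone. The forecaster reasoned that the two breaking bonds differ in kind. It thought that C5-O4 would stretch easily, helped by delocalization from C5 toward N7 and N2. The forecaster argued that the lone pair on N2 is conjugated into the exocyclic imine on C1, and that this should make N2-C1 reluctant to lengthen. The carbon-oxygen distance at the saddle point was therefore expected to be the longer of the two, with the nitrogen-carbon distance expected to lie beyond an ordinary single bond all the same. On the products, the forecaster judged both fragments to be high in energy, so the step should cost energy overall. From that the forecaster inferred that the transition state would come late, with the fragments expected to be close to their final geometry. For the barrier, the forecaster reasoned that the stabilization of the ring would have to be given up with nothing equivalent gained in the products, and that the height should therefore be at the upper end for cycloreversions of this kind.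

On to the calculation, geometry to begin with. The reacting atoms form a ring of five atoms at the saddle point. The starting structure has N2-C1 measuring 1.38 Å at the reactant end of the path and C5-O4 measuring 1.36 Å. For the nitrogen-carbon bond, the optimised saddle point has N2-C1 measuring 1.68 Å at the transition state. On that distance, the forecast of 1.85 Å for N2-C1 was 0.17 Å too long. The carbon-oxygen bond is next, and here the saddle point shows C5-O4 measuring 2.58 Å. The forecast of 2.05 Å for C5-O4 was 0.53 Å too short.

How far has each bond come electronically? A convention for these notes: by bond order is meant the Wiberg bond order in the IAO basis, by charge the IAO charge, at B3LYP-D3(BJ)/def2-SVP. In these terms N2-C1 stands at 47% of its change in bond order at the transition state, and C5-O4 stands at 89% of its change in bond order. The motion across the saddle point belongs to a single imaginary frequency of 249i cm-1, and within that mode C5-O4 makes up 77% of the stretching of the two breaking bonds in the imaginary mode. For the pair of bonds as a whole, on average the two breaking bonds stand at 68% of their change in bond order at the transition state. As for where the saddle point sits along the path, the blind forecast that the transition state would be late holds: the saddle point is late.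

The charge on oxygen is worth a line for later: the calculation puts -0.31 e on O4 at the reactant end of the path and -0.51 e on O4 at the transition state.

Energies come at the end. The convention: what follows is electronic energy at ωB97M-V/def2-TZVP on geometries from B3LYP-D3(BJ)/def2-SVP in the gas phase wherever nothing else is named, with each barrier counted from the minimum at the reactant end of the path. The two ends of the path are separated by a reaction energy of 52.6 kcal/mol in electronic energy between the minima at the two ends of the path at ωB97M-V/def2-TZVP//B3LYP-D3(BJ)/def2-SVP in the gas phase. The climb to the saddle point comes out as a barrier of 66.8 kcal/mol in electronic energy above the minimum at the reactant end of the path at ωB97M-V/def2-TZVP//B3LYP-D3(BJ)/def2-SVP in the gas phase. Regarding that height, the blind forecast of 38.0 kcal/mol for the barrier in electronic energy above the minimum at the reactant end of the path at ωB97M-V/def2-TZVP//B3LYP-D3(BJ)/def2-SVP in the gas phase was 28.8 kcal/mol too low.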